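Here is the step as drawn: `FC(F)(F)[C:2]1=[CH:4][C@@H:9](c2ccc(Br)cc2)[O:8]1>>FC(F)(F)[C:2](/[CH:4]=[CH:9]/c1ccc(Br)cc1)=[O:8]`. Reading the left side, the trifluoromethyl group stands on C2, the bromophenyl group stands on C9, and C4 between them carries a single hydrogen. O8 links C2 and C9. The reactant as drawn holds a four-membered ring with one oxygen in it. The step drawn here, read from left to right, is a four-electron ring opening of a 2H-oxete. Setting the two sides against each other, O8-C9 breaks, O8-C2 rises to a double bond, C4-C9 rises to a double bond, and C2-C4 drops to a single bond. On the right, the trifluoromethyl group stands on the carbonyl carbon and the bromophenyl group on the end of the open chain.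

Any barrier I quote is a barrier at some level, so I want to see this one at several. The saddle point and the minima on both sides were optimised at B3LYP-D3(BJ)/def2-SVP, and every other level here is a single point on those structures. How high is the barrier for this step? How far does the number differ from level to level on the same structures? And what energy separates the ring from the open chain?

Unless the sentence names something else, read every energy as electronic energy at B3LYP-D3(BJ)/def2-SVP in the gas phase and every barrier as measured from the reactant at its lowest located minimum. Take the shifts in turn, starting with the pair of levels that differ in basis set. Going from B3LYP-D3(BJ)/def2-SVP to M06-2X/6-31G(d)//B3LYP-D3(BJ)/def2-SVP, in electronic energy in the gas phase, raises the barrier, counted from the reactant at its lowest located minimum, by 7.9 kcal/mol. Going from B3LYP-D3(BJ)/def2-SVP to M06-2X/def2-TZVP//B3LYP-D3(BJ)/def2-SVP, in electronic energy in the gas phase, raises the barrier, counted from the reactant at its lowest located minimum, by 6.6 kcal/mol. Next in line is a third level. Going from B3LYP-D3(BJ)/def2-SVP to PBE0-D3(BJ)/def2-TZVP//B3LYP-D3(BJ)/def2-SVP, in electronic energy in the gas phase, raises the barrier, counted from the reactant at its lowest located minimum, by 2.2 kcal/mol. Two levels remain. Going from B3LYP-D3(BJ)/def2-SVP to ωB97M-V/def2-TZVP//B3LYP-D3(BJ)/def2-SVP, in electronic energy in the gas phase, raises the barrier, counted from the reactant at its lowest located minimum, by 4.4 kcal/mol. Going from B3LYP-D3(BJ)/def2-SVP to ωB97X-D/def2-SVP//B3LYP-D3(BJ)/def2-SVP, in electronic energy in the gas phase, raises the barrier, counted from the reactant at its lowest located minimum, by 6.1 kcal/mol.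

Now the barriers themselves, in that same order. For this ring opening, keeping the structures of the saddle point and of the minima on both sides as B3LYP-D3(BJ)/def2-SVP gave them, the barrier in electronic energy above the reactant at its lowest located minimum in the gas phase is 15.0 kcal/mol at B3LYP-D3(BJ)/def2-SVP, 22.9 kcal/mol at M06-2X/6-31G(d), 21.6 kcal/mol at M06-2X/def2-TZVP, 17.2 kcal/mol at PBE0-D3(BJ)/def2-TZVP, 19.4 kcal/mol at ωB97M-V/def2-TZVP and 21.1 kcal/mol at ωB97X-D/def2-SVP.

The product end of the path comes next, starting from the level of the geometry, where the calculation finds a -33.3 kcal/mol reaction energy at B3LYP-D3(BJ)/def2-SVP in the gas phase, in electronic energy, between the reactant and the product, each at its lowest located minimum. The pair taken first in the shifts shows a -28.0 kcal/mol reaction energy at M06-2X/6-31G(d)//B3LYP-D3(BJ)/def2-SVP in the gas phase, in electronic energy, between the reactant and the product, each at its lowest located minimum and a -28.0 kcal/mol reaction energy at M06-2X/def2-TZVP//B3LYP-D3(BJ)/def2-SVP in the gas phase, in electronic energy, between the reactant and the product, each at its lowest located minimum. The third level shows a -28.2 kcal/mol reaction energy at PBE0-D3(BJ)/def2-TZVP//B3LYP-D3(BJ)/def2-SVP in the gas phase, in electronic energy, between the reactant and the product, each at its lowest located minimum. The remaining two show a -27.4 kcal/mol reaction energy at ωB97M-V/def2-TZVP//B3LYP-D3(BJ)/def2-SVP in the gas phase, in electronic energy, between the reactant and the product, each at its lowest located minimum and a -28.1 kcal/mol reaction energy at ωB97X-D/def2-SVP//B3LYP-D3(BJ)/def2-SVP in the gas phase, in electronic energy, between the reactant and the product, each at its lowest located minimum.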